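`CC(C)[S@@:4](=[O:6])[S:1][CH2:5]c1ccco1`

On S4 of the thiosulfinate sit an isopropyl group and the oxygen O6. S4 is joined to S1, and S1 to C5, which carries the hydrogen H5 and a furan ring. The reaction as drawn is `CC(C)[S@@:4](=[O:6])[S:1][CH2:5]c1ccco1>>CC(C)[S:4][OH:6].c1coc([CH:5]=[S:1])c1`.

As drawn, from left to right, this step is a syn elimination of a thiosulfinate over five centres, giving a thiocarbonyl compound and a sulfenic acid.

What changes in the drawing? The H5-O6 bond forms, and the H5-C5 and S1-S4 bonds break. C5-S1 rises to a double bond and S4-O6 drops to a single bond. The reacting atoms H5, C5, S1, S4 and O6 form a ring of five atoms at the transition state.

How high should the climb be? The forecaster reasoned that the furan ring beside C5 would weaken the hydrogen on that carbon. It thought that the ring would conjugate with the new thiocarbonyl group and stabilize the transition state. The sulfinyl oxygen should act as a good internal base, and the sulfur-sulfur bond should cost comparatively little to break. The forecaster expected this furan activation to put the barrier somewhat below that of an unactivated case.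

On which side should the products lie? The forecaster reasoned that a strong carbon-hydrogen bond and a weak sulfur-sulfur bond would be traded for a strong oxygen-hydrogen bond and a weak carbon-sulfur pi bond. It concluded that the electronic balance would stay uphill despite the furan conjugation.

What height does the calculation find? Unless the sentence names something else, read every energy as electronic energy at ωB97M-V/def2-TZVP on geometries from B3LYP-D3(BJ)/def2-SVP in the gas phase and every barrier as measured from the reactant at its lowest located minimum. The climb to the saddle point is a barrier that comes to 27.0 kcal/mol in electronic energy above the reactant at its lowest located minimum at ωB97M-V/def2-TZVP//B3LYP-D3(BJ)/def2-SVP in the gas phase. The blind forecast of 27.0 kcal/mol for the barrier in electronic energy above the reactant at its lowest located minimum at ωB97M-V/def2-TZVP//B3LYP-D3(BJ)/def2-SVP in the gas phase is exactly the calculated value and counts as a hit.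

What do the other kinds of energy make of that saddle point? With zero-point energy included, the calculation reports a barrier that comes to 23.6 kcal/mol in electronic energy with zero-point energy above the reactant at its lowest located minimum at ωB97M-V/def2-TZVP//B3LYP-D3(BJ)/def2-SVP in the gas phase. Enthalpy comes next, with a barrier that comes to 23.3 kcal/mol in enthalpy above the reactant at its lowest located minimum at ωB97M-V/def2-TZVP//B3LYP-D3(BJ)/def2-SVP in the gas phase. Free energy then brings a barrier that comes to 23.9 kcal/mol in free energy (harmonic, 1 atm) above the reactant at its lowest located minimum at ωB97M-V/def2-TZVP//B3LYP-D3(BJ)/def2-SVP in the gas phase. The treatment of low modes after Grimme gives each vibration an entropy between that of a harmonic oscillator and that of a free rotor, nearer the rotor the softer the vibration, and it leaves zero-point energy and enthalpy harmonic. That treatment yields a barrier that comes to 23.9 kcal/mol in free energy (low modes after Grimme, 1 atm) above the reactant at its lowest located minimum at ωB97M-V/def2-TZVP//B3LYP-D3(BJ)/def2-SVP in the gas phase. The change of standard state appears in a barrier that comes to 23.9 kcal/mol in free energy (harmonic, 1 M) above the reactant at its lowest located minimum at ωB97M-V/def2-TZVP//B3LYP-D3(BJ)/def2-SVP in the gas phase. Both changes at once leave a barrier that comes to 23.9 kcal/mol in free energy (low modes after Grimme, 1 M) above the reactant at its lowest located minimum at ωB97M-V/def2-TZVP//B3LYP-D3(BJ)/def2-SVP in the gas phase.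

Where does the count start? So far the zero has been the reactant at its lowest located minimum. The reactant end of the path supplies a barrier that comes to 23.8 kcal/mol in electronic energy above the minimum at the reactant end of the path at ωB97M-V/def2-TZVP//B3LYP-D3(BJ)/def2-SVP in the gas phase.

Where does the step lead? The path closes on a reaction energy of 0.9 kcal/mol in electronic energy between the minima at the two ends of the path at B3LYP-D3(BJ)/def2-SVP in the gas phase. The calculation also records a reaction energy of 12.4 kcal/mol in electronic energy between the minima at the two ends of the path at ωB97M-V/def2-TZVP//B3LYP-D3(BJ)/def2-SVP in the gas phase. The products apart show a reaction energy of 18.7 kcal/mol in electronic energy between the separate, relaxed molecules of the two sides at ωB97M-V/def2-TZVP//B3LYP-D3(BJ)/def2-SVP in the gas phase. The blind forecast of 8.0 kcal/mol for the reaction energy in electronic energy between the separate, relaxed molecules of the two sides at ωB97M-V/def2-TZVP//B3LYP-D3(BJ)/def2-SVP in the gas phase lies 10.7 kcal/mol under the calculated value.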